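Let us start with what the forecaster had on the board and what it lacked. It had the two drawn structures, the list of bonds that change, the method and the medium. It had no energy, no length and no bond order from the calculation.

The reactant is `NC(N)(C[CH:4]=O)[CH:1]=[O:3]`, a chain with two aldehyde groups and a carbon between them that carries two amino groups. The product is `NC1(N)C[C:4](=O)[O:3][CH2:1]1`, a lactone with a ring of five atoms. Reading one into the other, we see that C4-H4 breaks, C1-H4 forms and C4-O3 forms. C1 is joined to O3 and H4 travels from C4 to C1, so the reacting atoms at the saddle point make a ring of four atoms.

Now the reasoning from the structures alone. The forecaster pictured a hydride passing from one aldehyde carbon to the other while the oxygen closes onto the carbon that gives the hydride up. It reasoned that nothing around the molecule would steady the separation of charge that should develop as the hydride moves. The forecaster judged a four-centre transfer of this sort to be costly in itself, and it thought that the closing lactone ring would bring no relief. The amino groups were mistakenly thought to be remote from the reacting atoms, though they sit on the carbon next to C1, and the forecaster expected them to do nothing of note for the barrier. On the geometry, the forecaster reasoned that the two aldehyde carbons should be alike in character, so the hydride would be about midway between them. It expected the breaking bond to hydrogen to be somewhat the shorter of the two bonds to hydrogen. From that midway hydrogen the forecaster concluded that the transition state would be central.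

We turn to the optimised saddle point and take the hydrogen as our starting question: where does it stand between its two carbons? On the receiving side the calculation finds C1-H4 at 1.31 Å at the transition state, against C1-H4 at 1.10 Å at the product end of the path. The blind forecast of 1.38 Å for C1-H4 at the transition state is 0.07 Å longer than the calculated value and counts as a hit. On the giving side we begin from C4-H4 at 1.12 Å at the reactant end of the path, and the saddle point has C4-H4 at 1.52 Å at the transition state. For this bond, the forecast of 1.32 Å for C4-H4 is 0.20 Å shorter than the calculated value. The guess that the breaking bond would be the shorter of the two bonds to hydrogen does not hold. The ring closure is the remaining contact, and the computed structure shows C4-O3 at 2.08 Å, to be set beside C4-O3 at 1.36 Å at the product end of the path.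

Lengths tell us where atoms are; how far has each bond changed? A word on terms: by bond order is meant the Wiberg bond order in the IAO basis, by charge the IAO charge, at B3LYP-D3(BJ)/def2-SVP. Bond by bond, C4-H4 stands at 67% of its change in bond order at the transition state, C1-H4 stands at 56% of its change in bond order and C4-O3 stands at 28% of its change in bond order. As for the sequence, along the path C4-O3 lags behind C1-H4, and along the path C4-O3 lags behind C4-H4. Over all of them, on average the three forming and breaking bonds stand at 50% of their change in bond order at the transition state. Regarding the place of the saddle point on the path, the blind forecast that the transition state would be central holds: the transition state is central.

What remains is the height of the climb. Our convention is this: the level is M06-2X/def2-TZVP//B3LYP-D3(BJ)/def2-SVP in the gas phase and the energies are given in electronic energy, unless something else is named; a barrier is counted from the minimum at the reactant end of the path. The step as a whole comes with a -25.5 kcal/mol reaction energy in electronic energy between the minima at the two ends of the path at M06-2X/def2-TZVP//B3LYP-D3(BJ)/def2-SVP in the gas phase. Across the methods, on the geometries optimised at B3LYP-D3(BJ)/def2-SVP, the saddle point's and those of the minima on both sides, the barrier in electronic energy above the minimum at the reactant end of the path in the gas phase comes to 55.2 kcal/mol at B3LYP-D3(BJ)/def2-SVP, 54.8 kcal/mol at ωB97M-V/def2-TZVP and 57.2 kcal/mol at M06-2X/def2-TZVP. And so to the energy: the blind forecast of 44.0 kcal/mol for the barrier in electronic energy above the minimum at the reactant end of the path at M06-2X/def2-TZVP//B3LYP-D3(BJ)/def2-SVP in the gas phase lies 13.2 kcal/mol under the calculated value.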